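`O=[C:5]1[C@H:6]2[CH:3]=[CH:8][C@@H:11]([O:4]1)[CH:9]=[CH:7]2>>O=[C:5]=[O:4].[cH:6]1[cH:3][cH:8][cH:11][cH:9][cH:7]1`

`COc1ccc([C:9]2=[CH:7][C@@H:6]3[C:5](=O)[O:4][C@H:11]2[CH:8]=[CH:3]3)cc1>>O=[C:5]=[O:4].COc1ccc(-[c:9]2[cH:11][cH:8][cH:3][cH:6][cH:7]2)cc1`

As drawn, from left to right, either reaction is a retro-Diels-Alder loss of carbon dioxide from the bicyclic adduct of a 2-pyrone and an alkyne.

The single change between the two structures is the group on C9: the hydrogen member bears a hydrogen atom at that carbon, and the 4-methoxyphenyl member bears a benzene ring joined to C9 by one ring carbon and carrying a methoxy group on the opposite ring carbon. The remainder of the drawing is common to both. Each reactant is a bicyclic lactone. Its carbocycle runs through C6, C3, C8, C11, C9 and C7, with double bonds at C3-C8 and C7-C9, and the bridgehead atoms C6 and C11 are linked across that ring by the ester unit: C6 is bonded to the carbonyl carbon C5, C5 to the ring oxygen O4, and O4 to C11. Two bonds break in each reaction, C6-C5 and C11-O4, and no bond forms between atoms that were separate. O4-C5 rises to a double bond. The varied group stands on neither bridgehead: C9 is bonded to C11, the carbon whose bond to O4 breaks, and to C7, which is bonded to C6. C9 itself belongs to neither breaking bond. The products of each reaction are carbon dioxide, built from C5, O4 and the carbonyl oxygen, and a benzene ring formed from the carbocycle: unsubstituted in the hydrogen member, and bearing the 4-methoxyphenyl group on C9 in the 4-methoxyphenyl member.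

Electronic energy and the level B3LYP-D3(BJ)/def2-SVP apply to every barrier here; a gap is called only where it is larger than 1.0 kcal/mol; the zero of both barriers is the reactant at its lowest located minimum; the geometries come from the gas phase for both media. The hydrogen member's barrier stands at 13.9 kcal/mol and the 4-methoxyphenyl member's at 15.5 kcal/mol in the gas phase; the hydrogen member's is the lower by 1.6 kcal/mol. The hydrogen member comes to a barrier of 13.4 kcal/mol in a conductor-like polarizable continuum model of toluene, the 4-methoxyphenyl member to one of 14.8 kcal/mol: the hydrogen member has the lower barrier, by 1.4 kcal/mol. Set against the gas phase, the conductor-like model of toluene moves the hydrogen member's barrier by -0.5 kcal/mol and the 4-methoxyphenyl member's by -0.7 kcal/mol: the gap (the 4-methoxyphenyl member's barrier less the hydrogen member's) goes from +1.6 kcal/mol to +1.4 kcal/mol and so moves by 0.2 kcal/mol. Taking the counted pairs of the class together, 329 pairs of 247 reactions, the sizes of the moves have these medians: 0.5 kcal/mol for a barrier, 0.2 kcal/mol for a gap; for eight of ten gaps the move is 0.4 kcal/mol or less; where the gap is called in the gas phase, in 129 pairs, the order holds in the conductor-like model of toluene in 115, turns in none and is too close to call in 14; this pair is one of those counted. With a further pair of the class in view, carry the gap over from the gas phase to the conductor-like model of toluene unchanged and allow 0.4 kcal/mol, which covers eight cases of ten; a barrier by itself moves by 0.5 kcal/mol in the median, at least twice as far as a gap (0.2 kcal/mol); how true the continuum model is lies outside these numbers. This pair's own move of the gap, 0.2 kcal/mol, lies within the 0.4 kcal/mol that covers eight cases of ten; and the order stands: the lower barrier is the hydrogen member's in the gas phase and in the conductor-like model of toluene.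

How often such an estimate holds was counted on some computed cases of the class; for further cases it may hold less often.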